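Here is the drawing: `[Ni:2](<-[P:1](C(C)(C)C)(C(C)(C)C)C(C)(C)C)([C@H:4]([CH2:3]c1c2c(n(c1)[C@@H]1O[C@H](CO)[C@@H](F)[C@H]1O)nc(nc2OC)N)C(=O)OC)[Br:6]>>[NiH:2]<-1(<-[P:1](C(C)(C)C)(C(C)(C)C)C(C)(C)C)([Br:6])<-[CH:3](=[CH:4]1C(OC)=O)c1cn(c2c1c(OC)nc(N)n2)[C@H]1[C@H](O)[C@H](F)[C@@H](CO)O1`

You asked: what does this nickel alkyl do, and how much energy does that take? Begin at the far end with the sugar, a five-membered ring of carbon and oxygen that carries a fluorine, a hydroxyl and a hydroxymethyl group. It is bonded through a ring nitrogen to a fused heteroaryl, a five-membered ring joined to a six-membered ring, and the latter holds a methoxy and an amino group. A carbon of the five-membered ring is bonded to C3, which holds H3. C3 is bonded to C4, which holds a methyl ester and is bonded to Ni2. The ligands on Ni2 at the start include tri-tert-butylphosphine and bromide. At the start H3 and C3 are held by Ni2 in an agostic contact that is not drawn. The step is the loss of a beta hydrogen from a nickel alkyl to the metal. As drawn, Ni2-H3 forms while C3-H3 breaks; C3 joins Ni2 as part of the bound alkene. Both energies and geometries come from the neural network potential OrbMol v2. All three points were computed with paired spins, as a singlet.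

The forecaster saw the structures, the type of step, the method and a remark on the start, and no number. The forecaster reasoned that much of the approach to the metal had been paid for before the step began, leaving only a stretch of C3-H3, a tightening of Ni2-H3 and a turn of the forming alkene into the coordination plane, and it judged the barrier small. It took the carbon and the phosphine on nickel as a strained pairing of strong donors, and it judged that the ester on C4 loosened the nickel-carbon bond by spreading charge. The electron-rich heteroaryl on C3 looked able to carry the slight positive character building there as the hydride left, and both effects seemed to bring the saddle point down. It judged that the phosphine, for all its bulk, favoured low coordination and left the change unhindered, as the atoms moved only within their existing pocket. In the product it saw a hydride holding a conjugated acrylate-type alkene, a good acceptor of electrons from nickel, yet crowded and twisted by the heteroaryl group. Trading a carbon-hydrogen bond and a nickel-carbon bond for a nickel hydride and a held alkene looked mildly uphill from an agostic minimum, and it placed the saddle point toward the product.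

Now for the calculation. OrbMol v2 was fitted to ωB97M-V/def2-TZVPD; a small network trained at this level on similar steps corrected its electronic energies. Electronic energies contain no zero-point energy, and a hydrogen moves in this step. The zero is the first minimum, in gas-phase electronic energy. The step has a 3.8 kcal/mol barrier. The barrier comes from one initial conformer. The forecast of 6.5 kcal/mol for the barrier turned out 2.7 kcal/mol too high. Counted from the start, the final form is 2.2 kcal/mol higher. On end minus start the forecaster offered 3.5 kcal/mol, which is 1.3 kcal/mol too high. In one direction, forward or back, the barrier is near the error of the method. The reverse barrier stays below one kcal/mol once zero-point energy is added.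

Turn then to the lengths. C3-H3 is 1.20 Å in the starting form. Ni2-C3 is 2.11 Å in the starting form. Ni2-C4 is 1.92 Å in the starting form and 2.03 Å at the top of the barrier. At the top of the barrier Ni2-H3 comes to 1.43 Å; it is 1.65 Å in the starting form and 1.42 Å in the final form. For Ni2-H3 at the saddle point the forecast stood at 1.47 Å, 0.04 Å too long. The saddle-point length of C3-H3 is left out, as the method fixes it less well. At the top of the barrier Ni2-P1 comes to 2.23 Å; it is 2.31 Å in the starting form and 2.18 Å in the final form. Ni2-Br6 is 2.30 Å in the starting form, 2.37 Å at the top of the barrier and 2.40 Å in the final form. In the starting form C4-C3 is 1.48 Å, at the top of the barrier 1.40 Å, in the final form 1.37 Å. At the end the two groups on the bound alkene stand on opposite sides of the double bond. At the start C4 stands across Ni2 from P1, at the end the former H3 from Br6, and no rearranged form was computed. The other steps of the cycle were left out.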